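`CC(C)/[C:6](C)=[S+:2]/[O-:5].FC(F)(F)[C:7]#[CH:1]>>CC(C)[C@@:6]1(C)[S:2][O:5][C:7](C(F)(F)F)=[CH:1]1`

`C/[C:6](C1OCCO1)=[S+:2]\[O-:5].FC(F)(F)[C:7]#[CH:1]>>C[C@@:6]1(C2OCCO2)[S:2][O:5][C:7](C(F)(F)F)=[CH:1]1`

One class holds both reactions shown: taken from left to right as drawn, either one is a 1,3-dipolar cycloaddition of a sulfine (a thiocarbonyl oxide) to an alkyne.

Both members have the same alkyne on the left-hand side, with the trifluoromethyl group on C7 and a hydrogen on C1, and the same sulfine unit: C6 double-bonded to S2, S2 bonded to O5, a formal positive charge on S2, a formal negative charge on O5, and a methyl group on C6. On the right-hand side of each stands one neutral molecule with a ring of five atoms, running C6, S2, O5, C7, C1. Two bonds are new there: C6-C1 and O5-C7. C6-S2 drops to a single bond. C1-C7, a triple bond on the left-hand side, is a double bond on the right-hand side. The formal charges on S2 and O5 are gone.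

The one group that is changed stands on C6. In the isopropyl member its attached carbon bears two methyl groups and a hydrogen; in the 1,3-dioxolan-2-yl member that carbon bears a hydrogen and two oxygen atoms, which two methylene carbons link into a ring of five atoms. On the left-hand side, C6 is one end of the double bond to S2, and the group stands directly on it. On the right-hand side, C6 is a ring atom joined to S2 and C1, and the group stands on that same atom, one end of the new bond C6-C1. O5 and C7, the ends of the other new bond, each stand two bonds from C6.

Which member has the lower, that is the more negative, reaction energy is said only for differences above 1.0 kcal/mol; one definition serves both members: right-hand side less left-hand side, taken between the separate, relaxed molecules of the two sides; only the medium changes; the reaction energies stay electronic and at B3LYP-D3(BJ)/def2-SVP; in the solvent model no structure is relaxed again: reactants and products stand as optimised in the gas phase.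

In the gas phase the reaction energy of the isopropyl member is -64.2 kcal/mol and that of the 1,3-dioxolan-2-yl member -68.2 kcal/mol; the difference comes to 4.0 kcal/mol, and the lower value belongs to the 1,3-dioxolan-2-yl member.

For the reaction energy in a conductor-like polarizable continuum model of toluene the calculation returns -61.6 kcal/mol for the isopropyl member and -65.8 kcal/mol for the 1,3-dioxolan-2-yl member: a difference of 4.2 kcal/mol, and the 1,3-dioxolan-2-yl member lies lower.

The 1,3-dioxolan-2-yl member's reaction energy less the isopropyl member's equals the energy of an exchange on paper, in which the 1,3-dioxolan-2-yl member's reaction runs forwards and the isopropyl member's backwards.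

Between the gas phase and the conductor-like model of toluene the shifts in reaction energy are +2.6 kcal/mol for the isopropyl member, +2.4 kcal/mol for the 1,3-dioxolan-2-yl member: the difference goes from -4.0 kcal/mol to -4.2 kcal/mol, a change of 0.2 kcal/mol.

From 461 reactions of this class 566 pairs were formed and counted: the median shift of a reaction energy is 2.5 kcal/mol in size, the median change of a difference 0.3 kcal/mol; eight in ten differences change by 0.5 kcal/mol or less; of 435 pairs with a lower member in the gas phase, that member is still the lower in the conductor-like model of toluene in 422, the other one in none, and the call is too close in 13; that count includes this pair.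

Given a further pair from this class, estimate the difference in the conductor-like model of toluene by the one in the gas phase; eight times out of ten the two lie within 0.5 kcal/mol; the lower member stays the lower in 422 of 435 pairs that can be ranked; for a single reaction energy the median shift is 2.5 kcal/mol, two times the difference's 0.3 kcal/mol or more; the 0.5 kcal/mol reflects how the differences scatter, not how accurate the continuum model is.

This pair: a change of 0.2 kcal/mol in the difference, within the 0.5 kcal/mol that covers eight pairs in ten; and the 1,3-dioxolan-2-yl member keeps the lower reaction energy from the gas phase to the conductor-like model of toluene.

How often such an estimate holds was counted on some computed cases of the class; for further cases it may hold less often.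

Oxidised sulfur needs a larger basis than def2-SVP. B3LYP-D3(BJ)/def2-SVP puts the gas-phase reaction energies too low: on the same geometries ωB97M-V/def2-TZVP gives -52.9 kcal/mol for the isopropyl member and -56.9 kcal/mol for the 1,3-dioxolan-2-yl member.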